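`COc1ccccc1[C:7](C)(C)[c:5]1[n:6][o:9][c:4](=O)[o:3]1`

Two methyl groups and a benzene ring sit on C7 of `COc1ccccc1[C:7](C)(C)[c:5]1[n:6][o:9][c:4](=O)[o:3]1`, and the fourth bond of C7 goes to C5, a carbon of the heterocycle. The benzene ring carries a methoxy group on the carbon next to the one bonded to C7, and C7 itself bears no hydrogen. The product side of the drawing holds two molecules, `COc1ccccc1[C:7](C)(C)[N:6]=[C:5]=[O:3]` and `O=[C:4]=[O:9]`. The step drawn here, read from left to right, is a loss of carbon dioxide from a dioxazolone to an isocyanate (the Lossen type).

The heterocycle of the reactant is a five-membered ring with two carbons, two oxygens and one nitrogen. Read round from the carbon that bears the side chain, it runs C5, N6, O9, C4, O3 and closes back on C5. N6 carries nothing outside the ring, and neither do O9 and O3, while C4 bears a carbonyl oxygen. On the product side, the one new bond is C7-N6. C7-C5 is lost, so C7 passes from C5 to N6. N6-O9 breaks, which opens the ring at the nitrogen, and C4-O3 breaks on the other side of C4. C5 is then bonded only to N6 and O3, and C5-O3 rises to a double bond, giving the isocyanate group with N6 on C7. C4 leaves with O9 and its carbonyl oxygen as the carbon dioxide molecule, in which O9-C4 rises to a double bond.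

Each reaction energy is taken between the separate, relaxed molecules of the two sides; electronic energies in the gas phase are used throughout; both levels are run on one set of geometries, from B3LYP-D3(BJ)/def2-SVP. For this step the calculation gives a reaction energy of -44.2 kcal/mol at B3LYP/def2-SVP and of -40.4 kcal/mol at B3LYP-D3(BJ)/def2-SVP; that is a shift of +3.8 kcal/mol. In this class, with 256 steps counted, the shift has its median at +3.5 kcal/mol; +3.2 kcal/mol to +4.2 kcal/mol holds eight of ten; this step is among those counted and lies inside that span. As to a further step of the class, the class's rule gives its reaction energy at B3LYP-D3(BJ)/def2-SVP as the one at B3LYP/def2-SVP plus 3.5 kcal/mol; the margin is 0.7 kcal/mol, as far as that span reaches from the median; what the margin covers is the shift's spread among the counted steps, not the error of either level. On this step: -44.2 kcal/mol plus 3.5 kcal/mol gives -40.7 kcal/mol, where B3LYP-D3(BJ)/def2-SVP gives -40.4 kcal/mol; the difference, 0.3 kcal/mol, is inside the margin.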